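I start with the drawn structures. The hydrogen member is `C/[C:7]([C:4](=[O:6])[NH2:9])=[CH:1]\N`, and the methyl member is `C/[C:7]([C:4](=[O:6])[NH2:9])=[C:1](/C)N`. In both, C7 carries a methyl group and the amide carbon C4. C4 carries O6 and the amino nitrogen N9. C1 is joined to C7 by a double bond and carries an amino group. What varies is the remaining group on C1: hydrogen or methyl.

Next, the bonds. C1-N9 forms. N9-C4 breaks. The atoms C1, C7, C4 and N9 make a ring of four at the transition state. The products are `C[C:7](=[C:4]=[O:6])[CH:1](N)[NH2:9]` and `C[C:7](=[C:4]=[O:6])[C:1](C)(N)[NH2:9]`. The varied group sits directly on C1, an atom that receives a new bond.

What would one expect from this alone? The forecaster reasoned that a methyl group on C1 would have to bend back against the incoming N9, the amino group on C1 and the methyl group on C7. It reasoned that C1 would also receive extra electron density from a methyl group, which would work against the approach of the N9 lone pair. The forecaster judged that neither effect would be large. It expected the hydrogen member to have the easier climb and the methyl member to sit above it by some margin.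

Now I need energies. A word on convention: energies are given in electronic energy at ωB97M-V/def2-TZVP//B3LYP-D3(BJ)/def2-SVP in the gas phase, unless something else is named, and a barrier is counted from the minimum at the reactant end of the path. On the two barriers: the blind forecast that the hydrogen member would have the lower barrier does not hold: the barrier in electronic energy above the minimum at the reactant end of the path at ωB97M-V/def2-TZVP//B3LYP-D3(BJ)/def2-SVP in the gas phase for the hydrogen member, 49.0 kcal/mol, is higher than that for the methyl member, 45.7 kcal/mol. The calculation gives the difference directly: the barrier in electronic energy above the minimum at the reactant end of the path at ωB97M-V/def2-TZVP//B3LYP-D3(BJ)/def2-SVP in the gas phase of the methyl member lies 3.3 kcal/mol below that of the hydrogen member. On the size of the gap: the blind forecast of 3.0 kcal/mol for the gap by which the hydrogen member would lie below the other, both barriers taken in electronic energy above the minimum at the reactant end of the path at ωB97M-V/def2-TZVP//B3LYP-D3(BJ)/def2-SVP in the gas phase, came out 6.3 kcal/mol too large.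

I turn to the transition states. One note on terms: the bond orders are of Wiberg's kind, in the IAO basis and the charges are IAO charges, at B3LYP-D3(BJ)/def2-SVP. The changed group stands on C1. I ask about the bond to C1 at once: the share of its change in bond order that C1-N9 has made at the transition state of the hydrogen member, 49%, and that at the transition state of the methyl member, 46%, are about the same. Then the bond that lets N9 go: the share of its change in bond order that N9-C4 has made at the transition state of the hydrogen member, 31%, and the share of its change in bond order that C4-N9 has made at the transition state of the methyl member, 32%, are about the same. As for position on the path, the transition state of the hydrogen member is central, and the transition state of the methyl member is early.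

Charges come next. I begin at the substituted carbon, where the charge on C1 at the transition state of the hydrogen member, 0.14 e, is more negative than that at the transition state of the methyl member, 0.29 e. At the migrating nitrogen, the charge on N9 at the transition state of the hydrogen member, -0.44 e, and that at the transition state of the methyl member, -0.45 e, are about the same. At the carbon that N9 leaves, the charge on C4 at the transition state of the hydrogen member, 0.36 e, and that at the transition state of the methyl member, 0.35 e, are about the same.

One question remains: where does each step end? By the calculation, the reaction energy in electronic energy between the minima at the two ends of the path at ωB97M-V/def2-TZVP//B3LYP-D3(BJ)/def2-SVP in the gas phase for the methyl member, 25.1 kcal/mol, is lower than that for the hydrogen member, 27.8 kcal/mol.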